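At the reactant end of the path stands an open chain of four carbons, and the reaction as drawn is `C[C:5](C)=[CH:2]/[C:7](N)=[C:9](\C)N>>C[C:5]1(C)[CH:2]=[C:7](N)[C:9]1(C)N`. The chain runs C5, C2, C7, C9, with a double bond C5-C2, a single bond C7-C2 and a double bond C7-C9. The molecule is a conjugated diene. C5 carries two methyl groups and C2 a single hydrogen. C7 carries an amino group, and C9 carries a methyl group and a second amino group. On the product side C9 and C5 are bonded to each other, so the four chain carbons make a four-membered ring, a cyclobutene. All the substituents stay where they were: the two methyl groups on C5, the amino group on C7, the methyl and amino groups on C9.

Reading the two structures against each other gives the bookkeeping. C9-C5 forms. C7-C9 drops to a single bond, C5-C2 drops to a single bond, and C7-C2 rises to a double bond. C5 and C9 each have three neighbours in the chain molecule and four in the ring, while C2 and C7 keep three neighbours each and become the two carbons of the ring's double bond. In the transition state the reacting atoms form a ring of four atoms.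

The drawn structures leave several matters open. How high does the transition state stand above the open chain? Where along the stretch in which the bonds change does it lie? Does the path run through a single stage, or does an intermediate stand between the two structures?

What follows is electronic energy at B3LYP-D3(BJ)/def2-SVP in the gas phase wherever nothing else is named, with each barrier counted from the minimum at the reactant end of the path. The bond orders are of Wiberg's kind, in the IAO basis. The one bond with no counterpart in the reactant is C9-C5, and the distance between C5 and C9 is the measure to follow along the path. The two chain ends are the atoms to look at: at 24% of the stretch of the path in which the bonds change the electronic energy at B3LYP-D3(BJ)/def2-SVP in the gas phase is 31.1 kcal/mol above the minimum at the reactant end of the path, with C9-C5 at 2.51 Å (bond order 0.19).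

Attention now moves to the top of the climb. The transition state comes at 49% of the stretch of the path in which the bonds change, and judged by how far the bond changes have come, the transition state is central. As for the intermediate, the path runs in one stage. The calculation gives a barrier in electronic energy above the minimum at the reactant end of the path at B3LYP-D3(BJ)/def2-SVP in the gas phase that comes to 36.1 kcal/mol. Beside it stands a barrier in electronic energy above the minimum at the reactant end of the path at ωB97M-V/def2-TZVP//B3LYP-D3(BJ)/def2-SVP in the gas phase that comes to 38.3 kcal/mol.

The gap between the chain ends C5 and C9 is the thing to look at once more: at 50% of the stretch of the path in which the bonds change the electronic energy at B3LYP-D3(BJ)/def2-SVP in the gas phase is 36.1 kcal/mol above the minimum at the reactant end of the path, with C9-C5 at 2.24 Å (bond order 0.44). The point at 50% of that stretch is not the path's end: its energy stands 27.4 kcal/mol above the minimum at the product end of the path. The step has a reaction energy of 8.7 kcal/mol in electronic energy between the minima at the two ends of the path at B3LYP-D3(BJ)/def2-SVP in the gas phase.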